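`N[C:4]1([OH:5])OC[C:8]1=O`

I start with the ring in which the bonds change. At the saddle point the reacting atoms form a ring of four atoms: C4, O5, H5, C8. I trace it on the reactant `N[C:4]1([OH:5])OC[C:8]1=O`. C4 carries the amino group, the hydroxyl oxygen O5 and a ring oxygen, and it is bonded to C8. C8 is the ketone carbon. H5 sits on O5.

Now the product, `N[C:4](OC[CH:8]=O)=[O:5]`. I go through the bonds one by one. O5-H5 breaks. C8-H5 forms, so the hydrogen ends on the carbonyl carbon and C8 becomes an aldehyde carbon. C4-C8 breaks, and that opens the ring of the reactant. C4-O5 rises to a double bond. I end with an open chain that has a carbonyl group at C4 and an aldehyde at C8. Good. Four bonds change, all within the same step.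

The saddle point and the minima on both sides were optimised at B3LYP-D3(BJ)/def2-SVP in the gas phase. The other levels are single points on those geometries.

What is still open? How high is the barrier for passing H5 across while the carbon-carbon bond opens? How much does that number move when the level changes? And what about the reaction energy?

I fix the convention: energies are given in electronic energy at B3LYP-D3(BJ)/def2-SVP in the gas phase, unless something else is named, and a barrier is counted from the minimum at the reactant end of the path.

Barriers now. The calculation gives this: with the saddle point and the minima on both sides kept as optimised at B3LYP-D3(BJ)/def2-SVP, the barrier in electronic energy above the minimum at the reactant end of the path in the gas phase comes to 43.3 kcal/mol at M06-2X/def2-TZVP, 43.8 kcal/mol at ωB97M-V/def2-TZVP and 37.7 kcal/mol at B3LYP-D3(BJ)/def2-SVP.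

Next the reaction energies, level by level. At the geometry's own level the calculation gives a reaction energy of -36.2 kcal/mol in electronic energy between the minima at the two ends of the path at B3LYP-D3(BJ)/def2-SVP in the gas phase. The next functional gives a reaction energy of -34.0 kcal/mol in electronic energy between the minima at the two ends of the path at M06-2X/def2-TZVP//B3LYP-D3(BJ)/def2-SVP in the gas phase. The third gives a reaction energy of -32.2 kcal/mol in electronic energy between the minima at the two ends of the path at ωB97M-V/def2-TZVP//B3LYP-D3(BJ)/def2-SVP in the gas phase.

Now the shifts of the barrier against the geometry's own level, in the same order. According to the calculation, going from B3LYP-D3(BJ)/def2-SVP to M06-2X/def2-TZVP//B3LYP-D3(BJ)/def2-SVP, in electronic energy in the gas phase, raises the barrier, counted from the minimum at the reactant end of the path, by 5.6 kcal/mol. Likewise, going from B3LYP-D3(BJ)/def2-SVP to ωB97M-V/def2-TZVP//B3LYP-D3(BJ)/def2-SVP, in electronic energy in the gas phase, raises the barrier, counted from the minimum at the reactant end of the path, by 6.1 kcal/mol.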